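Here is the drawing, and we begin with what sits where: `O=S(=O)(c1ccccc1)[C:2]([CH:7]=[CH2:6])=[CH2:8].FC(F)[CH:5]=[O:9]>>O=S(=O)(c1ccccc1)[C:2]1=[CH:7][CH2:6][O:9][C@H:5](C(F)F)[CH2:8]1`. A phenylsulfonyl group sits on C2, the inner carbon that carries the methylene end C8 and is joined to C7, and C7 in turn carries the methylene end C6. On the other molecule, a difluoromethyl group sits on the aldehyde carbon C5, right next to O9. So one reacting carbon, C5, bears its substituent directly, while the sulfonyl group stands one atom away from C8.

Two bonds form, C8-C5 and C6-O9, and a six-membered ring closes around the oxygen. C5-O9, C8-C2 and C7-C6 each drop to a single bond, and C2-C7 rises to a double bond. The step drawn here, read from left to right, is a hetero-Diels-Alder reaction of a diene with a heterodienophile.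

Now we ask how high the barrier of this step is. And when we change the kind of energy, or the level on the same geometries, where does that number go? The level is ωB97M-V/def2-TZVP//B3LYP-D3(BJ)/def2-SVP in the gas phase, the energies are given in electronic energy and a barrier is counted from the separated molecules, unless something else is named. The saddle point is endo, with the difluoromethyl group as the reference group, and its reacting atoms form a ring of six atoms. Our starting entry on the board is a barrier of 18.9 kcal/mol at ωB97M-V/def2-TZVP//B3LYP-D3(BJ)/def2-SVP in the gas phase, in electronic energy, above the separated molecules.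

We go through the kinds of energy one at a time. Next on the board comes a barrier of 21.0 kcal/mol at ωB97M-V/def2-TZVP//B3LYP-D3(BJ)/def2-SVP in the gas phase, in electronic energy with zero-point energy, above the separated molecules. Enthalpy is the following entry, with a barrier of 20.0 kcal/mol at ωB97M-V/def2-TZVP//B3LYP-D3(BJ)/def2-SVP in the gas phase, in enthalpy, above the separated molecules. Then we write a barrier of 35.2 kcal/mol at ωB97M-V/def2-TZVP//B3LYP-D3(BJ)/def2-SVP in the gas phase, in free energy (harmonic, 1 atm), above the separated molecules. With the other standard state we have a barrier of 33.3 kcal/mol at ωB97M-V/def2-TZVP//B3LYP-D3(BJ)/def2-SVP in the gas phase, in free energy (harmonic, 1 M), above the separated molecules.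

The treatment of low modes after Grimme places each vibration's entropy between that of a harmonic oscillator and that of a free rotor, closer to the rotor the softer the vibration, while zero-point energy and enthalpy stay harmonic. That treatment gives us a barrier of 35.6 kcal/mol at ωB97M-V/def2-TZVP//B3LYP-D3(BJ)/def2-SVP in the gas phase, in free energy (low modes after Grimme, 1 atm), above the separated molecules. Its entry for the other standard state is a barrier of 33.7 kcal/mol at ωB97M-V/def2-TZVP//B3LYP-D3(BJ)/def2-SVP in the gas phase, in free energy (low modes after Grimme, 1 M), above the separated molecules.

Now we keep the geometries and change the level. The barrier in electronic energy above the separated molecules in the gas phase, always with the saddle point and the minima on both sides as optimised at B3LYP-D3(BJ)/def2-SVP, comes to 10.9 kcal/mol at B3LYP-D3(BJ)/def2-SVP, 16.5 kcal/mol at B3LYP-D3(BJ)/def2-TZVP, 9.6 kcal/mol at PBE0-D3(BJ)/def2-SVP, 15.6 kcal/mol at ωB97X-D/def2-SVP and 18.9 kcal/mol at ωB97M-V/def2-TZVP. Each of these gets its own line on the board. Set against B3LYP-D3(BJ)/def2-SVP, B3LYP-D3(BJ)/def2-TZVP//B3LYP-D3(BJ)/def2-SVP raises the barrier, counted from the separated molecules, by 5.6 kcal/mol; both barriers are in electronic energy in the gas phase. On the next line, set against B3LYP-D3(BJ)/def2-SVP, PBE0-D3(BJ)/def2-SVP//B3LYP-D3(BJ)/def2-SVP lowers the barrier, counted from the separated molecules, by 1.3 kcal/mol; both barriers are in electronic energy in the gas phase. And on the third, set against B3LYP-D3(BJ)/def2-SVP, ωB97X-D/def2-SVP//B3LYP-D3(BJ)/def2-SVP raises the barrier, counted from the separated molecules, by 4.7 kcal/mol; both barriers are in electronic energy in the gas phase.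

Where does the step lead? The path ends with a -32.7 kcal/mol reaction energy at ωB97M-V/def2-TZVP//B3LYP-D3(BJ)/def2-SVP in the gas phase, in electronic energy, between the minima at the two ends of the path. The step has a -29.2 kcal/mol reaction energy at B3LYP-D3(BJ)/def2-SVP in the gas phase, in electronic energy, between the minima at the two ends of the path.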